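The forecaster thought at once of a small, reactive molecule closing on a terminal alkyne in this drawing: `[CH:9]#[N+:2][NH-:1].Fc1c(F)c(F)c(C[C:3]#[CH:6])c(F)c1F>>Fc1c(F)c(F)c(C[c:3]2[nH:1][n:2][cH:9][cH:6]2)c(F)c1F`. As drawn, from left to right, this step is a 1,3-dipolar cycloaddition of a nitrile imine to an alkyne. Partner A is `[CH:9]#[N+:2][NH-:1]`, which bears N1, N2 and C9, and partner B is `[CH:6]#[C:3]Cc1c(F)c(F)c(F)c(F)c1F`, which bears C3 and C6.

Read from the drawing, partner A is a chain of three heavy atoms, with N2 in the middle, C9 at one end and N1 at the other. N1 carries a hydrogen and a formal negative charge, and N2 carries a formal positive charge. C9 carries a hydrogen and is joined to N2 by a triple bond. In partner B the triple bond joins C6, which carries a hydrogen, to C3, which carries a methylene group and, through it, a benzene ring with five fluorine atoms. In the product, C9-C6 and N1-C3 are new bonds, and N1, N2, C9, C6 and C3 make up a ring of five atoms. N1 keeps its hydrogen, and C3 keeps the methylene group with the fluorinated ring.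

The forecaster judged the height of the barrier above the complex from the reactivity it assumed for partner A. The forecaster reasoned that C6 should offer C9 the best orbital match and an open approach, and it expected C9-C6 to be the shorter of the two new bonds at the transition state. N1-C3 was thought to stay the longer one, since it would form at the substituted carbon. The forecaster guessed a figure for each of these two distances. The forecaster concluded that a strongly exothermic step should have an early transition state, with both bonds still long.

The calculation gives its own account of these points, beginning with the saddle point. The path runs in one stage, and the saddle point on it has a single imaginary frequency of 407i cm-1. Between the two carbon termini the optimised structure has a C9-C6 distance of 2.31 Å at the transition state; the forecast of 2.20 Å for C9-C6 turned out 0.11 Å too short, which counts as a hit. The nitrogen side of the ring comes in with an N1-C3 distance of 2.46 Å. The forecast of 2.40 Å for N1-C3 turned out 0.06 Å too short, which counts as a hit. The finished ring has a C9-C6 distance of 1.42 Å at the product end of the path and an N1-C3 distance of 1.36 Å.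

Turning to how far the bonds have come, charges are IAO charges and bond orders are Wiberg bond orders in the IAO basis, at B3LYP-D3(BJ)/def2-SVP. The two new bonds appear with C9-C6 with a bond order of 0.24 at the transition state and N1-C3 with a bond order of 0.18. The bonds of the partners that carry over into the ring stand at N2-N1 with a bond order of 1.50, C9-N2 with a bond order of 2.13 and C6-C3 with a bond order of 2.64. Expressed as progress, C9-C6 has made 18% of its change in bond order, and N1-C3 has made 14% of its change in bond order. The two forming bonds have made 16% of their change in bond order on average, with a synchronicity of 0.89 at the transition state. At the transition state, C9-C6 and N1-C3 are about equally far along. The blind forecast that the transition state would be early holds: the saddle point is early.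

The flow of charge between the partners is the next question. Partner A has given up 0.03 e of charge at the transition state, and partner B has taken up 0.03 e of charge at the transition state. Along the path, the carbon end of partner A runs from a charge of -0.24 e on C9 at the reactant end of the path to a charge of -0.14 e on C9 at the transition state. Its nitrogen end runs from a charge of -0.40 e on N1 at the reactant end of the path to a charge of -0.38 e on N1 at the transition state. In partner B, the terminal carbon runs from a charge of -0.22 e on C6 at the reactant end of the path to a charge of -0.23 e on C6 at the transition state. The substituted carbon runs from a charge of -0.03 e on C3 at the reactant end of the path to a charge of -0.02 e on C3 at the transition state.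

Energies come at the end of this account, and they need a convention. The setting, unless another is named: enthalpy, ωB97X-D/def2-TZVP//B3LYP-D3(BJ)/def2-SVP, the gas phase, with a barrier measured from the complex of the two partners. Among the frontier orbitals, partner A brings the HOMO of partner A at -6.5 eV at B3LYP-D3(BJ)/def2-SVP and the LUMO of partner A at -0.7 eV at B3LYP-D3(BJ)/def2-SVP. Partner B brings the HOMO of partner B at -7.3 eV at B3LYP-D3(BJ)/def2-SVP and the LUMO of partner B at -1.1 eV at B3LYP-D3(BJ)/def2-SVP. Across the two possible pairings, the gap from the HOMO of partner B to the LUMO of partner A at B3LYP-D3(BJ)/def2-SVP, 6.6 eV, is larger than the gap from the HOMO of partner A to the LUMO of partner B at B3LYP-D3(BJ)/def2-SVP, 5.4 eV. The price of reshaping each partner for the saddle point is the next item. The electronic distortion energy of partner A at B3LYP-D3(BJ)/def2-SVP in the gas phase, 10.1 kcal/mol, is larger than that of partner B, 6.1 kcal/mol. The 10.1 kcal/mol of electronic energy to distort partner A, the 6.1 kcal/mol of electronic energy to distort partner B and the electronic interaction energy of -12.6 kcal/mol between them add up to the barrier of 3.6 kcal/mol in electronic energy above the separated molecules at B3LYP-D3(BJ)/def2-SVP in the gas phase. The overall balance of the step is a reaction energy of -104.9 kcal/mol in enthalpy between the minima at the two ends of the path at ωB97X-D/def2-TZVP//B3LYP-D3(BJ)/def2-SVP in the gas phase. The step itself demands a 12.5 kcal/mol barrier in enthalpy above the complex of the two partners at ωB97X-D/def2-TZVP//B3LYP-D3(BJ)/def2-SVP in the gas phase; the blind forecast of 13.0 kcal/mol for the barrier in enthalpy above the complex of the two partners at ωB97X-D/def2-TZVP//B3LYP-D3(BJ)/def2-SVP in the gas phase turned out 0.5 kcal/mol too high, which counts as a hit.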